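Take the drawing, `C[S@:1]([CH2:9][CH3:7])=[N:6]S(=O)(=O)c1ccccc1>>[CH2:7]=[CH2:9].C[S:1][NH:6]S(=O)(=O)c1ccccc1`, and look at what sits on the reacting atoms: S1 carries a methyl group and an ethyl group, and N6 carries a benzenesulfonyl group.

As drawn, from left to right, this step is a syn elimination of a sulfilimine over five centres, the nitrogen taking the beta hydrogen, giving an alkene and a sulfenamide.

The ethyl group is the part that reacts: C9 is its methylene end, bonded to S1, and C7 is its methyl end, with H7 as one of the three hydrogens there. N6 has no hydrogen in the reactant and is bonded to S1 and to the sulfonyl sulfur. Two bonds break, H7-C7 and C9-S1, and one forms, H7-N6, with H7 passing from C7 to N6. C7-C9 rises to a double bond, and those two carbons make up ethylene, each with two hydrogens. In the sulfenamide, S1 has the methyl group as its one carbon partner, and N6 bears the former H7 beside its sulfonyl group. The sulfur-nitrogen link at the reacting centre is drawn double in the reactant and single in the sulfenamide. S1 is drawn with a set configuration in the reactant, and the product has none marked at that atom.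

Each barrier stands above the reactant at its lowest located minimum; every structure stays as optimised in the gas phase; a solvent model changes the energy alone; the level is B3LYP-D3(BJ)/def2-SVP throughout, and the kind of energy is electronic. For this step a barrier of 22.8 kcal/mol in the gas phase stands beside one of 25.2 kcal/mol in a conductor-like polarizable continuum model of toluene: a change of +2.4 kcal/mol. Among the steps counted for the class, 75 in all, the median of the shifts is +1.7 kcal/mol, and +0.7 kcal/mol to +2.5 kcal/mol is the span of eight in ten; this step is one of the counted; it lies within that span. Turning to a further step of this class, the barrier in the gas phase plus 1.7 kcal/mol serves as the estimate of the one in the conductor-like model of toluene; the margin that goes with the estimate is 1.0 kcal/mol (so far does the span reach from its median); the margin is on the shift alone, not on how true the continuum model is; more than half of the median shift is margin here (1.0 kcal/mol of 1.7 kcal/mol): the direction carries to a further step, the size much less so. Carried out on this step, the rule gives 22.8 kcal/mol plus 1.7 kcal/mol, that is 24.5 kcal/mol; the barrier computed in the conductor-like model of toluene is 25.2 kcal/mol, a distance of 0.7 kcal/mol, inside the margin; with nothing added the gap would be 2.4 kcal/mol. On the same geometries the more reliable ωB97M-V/def2-TZVP gives this step a gas-phase barrier of 34.3 kcal/mol.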